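Can you take me through this step, `O=[C:8]1[CH2:3][C@:6](c2ccccn2)(C(F)(F)F)[O:5]1>>O=[C:8]=[O:5].FC(F)(F)[C:6](c1ccccn1)=[CH2:3]`, starting from which bonds have to be made and broken?

Two bonds have to break, C3-C8 and C6-O5. Between atoms already joined, C3-C6 rises to a double bond and O5-C8 rises to a double bond. As drawn, from left to right, this step is a loss of carbon dioxide from a beta-lactone ([2+2] cycloreversion to an alkene).

Start with the reactant, `O=[C:8]1[CH2:3][C@:6](c2ccccn2)(C(F)(F)F)[O:5]1`. Its ring holds four atoms, in the order O5, C8, C3 and C6, with a single bond between each pair of neighbours. C8 is the carbonyl carbon of the lactone: it carries a double bond to an oxygen outside the ring, and its two single bonds go to O5 and C3. C3 is a methylene carbon with two hydrogens, and it stands between C8 and C6. C6 is the stereocentre of the molecule and holds no hydrogen. Its four bonds go to O5, to C3, to a trifluoromethyl group and to a pyridine ring, which is attached through the ring carbon next to the pyridine nitrogen. Both of these groups stay on C6 throughout the step.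

C3-C8 and C6-O5 lie opposite each other in the ring, and breaking both splits its four atoms into two fragments: C8 with O5, and C3 with C6. One fragment is carbon dioxide, `O=[C:8]=[O:5]`, with C8 now doubly bonded to O5 as well as to its carbonyl oxygen. The other is the alkene `[CH2:3]=[C:6](c1ccccn1)C(F)(F)F`, whose new double bond joins a methylene end at C3 to C6, and C6 now bears the pyridine ring and the trifluoromethyl group.

Both barriers are electronic energies in the gas phase, counted from the reactant at its lowest located minimum, on geometries from B3LYP-D3(BJ)/def2-SVP. This step's barrier is 38.6 kcal/mol at B3LYP-D3(BJ)/def2-SVP and 36.3 kcal/mol at B3LYP-D3(BJ)/def2-TZVP: it moves by -2.3 kcal/mol. Its class, 166 steps computed alike, has a median of -3.1 kcal/mol for that change, with eight of ten from -3.9 kcal/mol to -2.3 kcal/mol: this step lies at the upper edge of that span. Add the class's median to a barrier at B3LYP-D3(BJ)/def2-SVP: in eight of ten or more of these steps the sum lay within 0.8 kcal/mol of the barrier at B3LYP-D3(BJ)/def2-TZVP; on a next step of the class allow for as much. This step's own sum, 35.5 kcal/mol, misses its barrier at B3LYP-D3(BJ)/def2-TZVP by 0.8 kcal/mol: within the allowance. On the same geometries the more reliable ωB97M-V/def2-TZVP gives this step a barrier of 47.1 kcal/mol.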